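What do the drawn structures alone tell? In `C[Si](C)(C)[N:5]=[N+:1]=[N-:7]` a trimethylsilyl group sits on N5, and N7 is the free end of the three-nitrogen chain. In `N#C[CH:2]=[CH2:9]` a cyano group sits on C2, while C9 is a plain methylene end. N5-C9 forms and N7-C2 forms, so a five-membered ring closes, giving `C[Si](C)(C)[N:5]1[N:1]=[N:7][C@@H:2](C#N)[CH2:9]1`.

How high a climb would one expect from that? The forecaster reasoned that the cyano group pulls electrons from the alkene and should speed the addition somewhat. It reasoned that the three-nitrogen chain has to bend and give up delocalization, so the barrier should be moderate. The forecaster thought the silyl group would cost something at N5 yet feed electrons into the chain. For the reaction energy the forecaster argued that two pi bonds would be traded for two sigma bonds in an unstrained ring, so energy should be released.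

Before any number, what is being counted? The convention comes first: unless something else is named, an energy here is an electronic energy at ωB97M-V/def2-TZVP on geometries from B3LYP-D3(BJ)/def2-SVP in the gas phase, and a barrier is counted from the separated molecules. For this saddle point the calculation finds a 19.8 kcal/mol barrier in electronic energy above the separated molecules at ωB97M-V/def2-TZVP//B3LYP-D3(BJ)/def2-SVP in the gas phase. On the climb, the blind forecast of 18.0 kcal/mol for the barrier in electronic energy above the separated molecules at ωB97M-V/def2-TZVP//B3LYP-D3(BJ)/def2-SVP in the gas phase lies 1.8 kcal/mol under the calculated value and counts as a hit. The two sides of the equation are linked by a reaction energy in electronic energy between the separate, relaxed molecules of the two sides at ωB97M-V/def2-TZVP//B3LYP-D3(BJ)/def2-SVP in the gas phase that comes to -19.7 kcal/mol. The blind forecast of -26.0 kcal/mol for the reaction energy in electronic energy between the separate, relaxed molecules of the two sides at ωB97M-V/def2-TZVP//B3LYP-D3(BJ)/def2-SVP in the gas phase lies 6.3 kcal/mol under the calculated value.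

Which kind of energy is meant? Vibrations come in next: going from electronic energy to electronic energy with zero-point energy at B3LYP-D3(BJ)/def2-SVP in the gas phase raises the barrier, counted from the separated molecules, by 1.1 kcal/mol. As to thermal terms, going from electronic energy to enthalpy at B3LYP-D3(BJ)/def2-SVP in the gas phase moves the barrier, counted from the separated molecules, by 0.5 kcal/mol, which counts as about the same. With the entropy term included, the same saddle point shows a 33.0 kcal/mol barrier in free energy (harmonic, 1 atm) above the separated molecules at ωB97M-V/def2-TZVP//B3LYP-D3(BJ)/def2-SVP in the gas phase. How are the softest vibrations handled? After Grimme, each vibration's entropy is placed between that of a harmonic oscillator and that of a free rotor, closer to the rotor the softer the vibration, while zero-point energy and enthalpy stay harmonic. With that treatment and the other standard state one obtains a 31.9 kcal/mol barrier in free energy (low modes after Grimme, 1 M) above the separated molecules at ωB97M-V/def2-TZVP//B3LYP-D3(BJ)/def2-SVP in the gas phase.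

From where is the count started? The two partners can form a complex, and from it the computed climb is a 25.4 kcal/mol barrier in electronic energy above the complex of the two partners at ωB97M-V/def2-TZVP//B3LYP-D3(BJ)/def2-SVP in the gas phase.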